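Before any number, what do the drawn structures say? The reaction as drawn is `Fc1ccc([N:2]=[N+:4]=[N-:9])cc1.COB(OC)[CH:5]=[CH2:1]>>COB(OC)[C@@H:5]1[N:9]=[N:4][N:2](c2ccc(F)cc2)[CH2:1]1`. Partner A is `[N-:9]=[N+:4]=[N:2]c1ccc(F)cc1`, which bears N2, N4 and N9, and partner B is `[CH2:1]=[CH:5]B(OC)OC`, which bears C1 and C5. N2 carries the aryl ring with its fluorine, N9 is the terminal nitrogen, and N4 stands between them. C5 carries the boron with its two methoxy groups, while C1 is a bare methylene end. Two bonds have to form, N2-C1 and N9-C5, and nothing is drawn as breaking. C1-C5 drops to a single bond, and N2-N4 drops to a single bond. The atoms N2, N4, N9, C5 and C1 close a ring of five.

The step drawn here, read from left to right, is a 1,3-dipolar cycloaddition of an azide to an alkene.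

What might one expect from these structures alone? The forecaster mistook N9 for the more nucleophilic end of the azide and N2 for the more electrophilic end, whereas in an azide the substituted nitrogen is the nucleophilic end and the terminal nitrogen is the electrophilic one. It reasoned that boron would pull density out of the double bond toward C5, and from its mistaken ranking of the azide's ends it judged the pairing of N9 with C5 to be mismatched. The forecaster expected the transition state to lean on the other bond, with N2-C1 shorter and further along than N9-C5. The forecaster judged the alkene only modestly activated. From that and the supposed mismatch it inferred a figure for the barrier, and it guessed a length for each forming bond.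

All of this needs checking, one question at a time. How long are the forming bonds at the transition state? The optimised structure has lengths of 2.10 Å for N2-C1 and 2.21 Å for N9-C5 at the transition state. The forecast of 2.15 Å for N2-C1 is 0.05 Å longer than the calculated value and counts as a hit. For the other bond, the forecast of 2.30 Å for N9-C5 is 0.09 Å longer than the calculated value and counts as a hit. Where do these distances have to end up? The closed ring has an N2-C1 distance of 1.46 Å at the product end of the path and an N9-C5 distance of 1.50 Å.

Distance is one measure of a forming bond, and bond order is another. For that second measure, the bond orders are of Wiberg's kind, in the IAO basis and the charges are IAO charges, at B3LYP-D3(BJ)/def2-SVP. What does it say of the new bonds? The structure shows a bond order of 0.35 for N2-C1 at the transition state and a bond order of 0.33 for N9-C5. And the bonds that the partners bring with them? Here the calculation has a bond order of 1.52 for C1-C5 and a bond order of 1.40 for N2-N4. How far has each new bond come? N2-C1 has made 36% of its change in bond order, and N9-C5 has made 33% of its change in bond order. On how the two bonds compare, the blind forecast that N2-C1 would be further along than N9-C5 at the transition state does not hold: N2-C1 and N9-C5 are about equally far along at the transition state.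

Where on the path does this structure lie? On average the two forming bonds stand at 35% of their change in bond order at the transition state. This is an early transition state, and the path runs in one stage.

Only now can the energy be asked about. Unless something else is named, an energy here is an electronic energy at ωB97M-V/def2-TZVP on geometries from B3LYP-D3(BJ)/def2-SVP in the gas phase and a barrier is counted from the separated molecules. How high is the barrier? The calculation arrives at a barrier that comes to 15.0 kcal/mol above the separated molecules, in electronic energy at ωB97M-V/def2-TZVP//B3LYP-D3(BJ)/def2-SVP in the gas phase. The blind forecast of 20.0 kcal/mol for the barrier in electronic energy above the separated molecules at ωB97M-V/def2-TZVP//B3LYP-D3(BJ)/def2-SVP in the gas phase lies 5.0 kcal/mol over the calculated value.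

What does it cost to bend each partner into shape, and what comes back from their contact? The 20.4 kcal/mol of electronic energy to distort partner A, the 4.5 kcal/mol of electronic energy to distort partner B and the electronic interaction energy of -16.1 kcal/mol between them add up to the barrier of 8.8 kcal/mol in electronic energy above the separated molecules at B3LYP-D3(BJ)/def2-SVP in the gas phase. Which partner gives electrons? Partner B has given up 0.04 e of charge at the transition state, and partner A has taken up 0.04 e of charge at the transition state.

Where does the step end? It closes with a -30.6 kcal/mol reaction energy between the separate, relaxed molecules of the two sides, in electronic energy at ωB97M-V/def2-TZVP//B3LYP-D3(BJ)/def2-SVP in the gas phase.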